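`[CH2:6]=[O+:2][O-:4].c1cc([CH:8]=[CH2:9])ccn1`

Reacting atoms first, as drawn. C8 is the inner vinyl carbon: it holds one hydrogen and is bonded directly to a pyridine ring, para to the ring nitrogen. C9 is the outer vinyl carbon, a methylene end with two hydrogens. In the other molecule, C6 is also a methylene end, double-bonded to O2, which carries the formal plus charge; O4, bonded to O2, carries the formal minus charge and has no other partner. The step as drawn: `[CH2:6]=[O+:2][O-:4].c1cc([CH:8]=[CH2:9])ccn1>>c1cc([C@H:8]2[O:4][O:2][CH2:6][CH2:9]2)ccn1`. As drawn, from left to right, this step is a 1,3-dipolar cycloaddition of a carbonyl oxide to an alkene.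

Left side: two molecules, the carbonyl oxide, neutral overall, and the vinylpyridine. Right side: one molecule, a saturated five-membered ring with two oxygens and three carbons, running C8, O4, O2, C6, C9 and back to C8, with the pyridine ring attached at C8. Two new bonds: C6-C9 forms, and O4-C8 forms. No bond is gone outright. C6-O2 drops to a single bond, and C9-C8 drops to a single bond. The formal charges on O2 and O4 are gone in the product. C8 now has four different partners, the hydrogen, the pyridine ring, O4 and C9, and the product is drawn with one configuration there.

Electronic energies in the gas phase are used throughout; the geometries come from B3LYP-D3(BJ)/def2-SVP and stay the same at both levels; a reaction energy is the difference between the separate, relaxed molecules of the two sides. For this step the calculation gives a reaction energy of -66.0 kcal/mol at B3LYP-D3(BJ)/def2-SVP and of -59.3 kcal/mol at B3LYP-D3(BJ)/def2-TZVP; the shift is +6.7 kcal/mol. Over 241 counted steps of this class, the same change of level shifts the reaction energy by +7.1 kcal/mol in the median, by +6.5 kcal/mol to +8.1 kcal/mol in eight of ten; among those counted, this step lies inside that span. For a further step in this class, the reaction energy at B3LYP-D3(BJ)/def2-TZVP is estimated as the one at B3LYP-D3(BJ)/def2-SVP plus 7.1 kcal/mol, give or take 1.0 kcal/mol, as far as that span reaches from the median; that margin is on the change of level alone. This step by the rule: -66.0 kcal/mol plus 7.1 kcal/mol comes to -58.9 kcal/mol; the value computed at B3LYP-D3(BJ)/def2-TZVP is -59.3 kcal/mol, a gap of 0.4 kcal/mol, inside the margin. On the same geometries the more reliable ωB97M-V/def2-TZVP gives this step a reaction energy of -70.4 kcal/mol.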